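We begin with the ring in which the bonds change, and for that we write the whole step on the board: `CC/[CH:2]=[N+:5](/C)[O-:9].C/[CH:3]=[CH:7]\OC(F)(F)F>>CC[C@@H:2]1[N:5](C)[O:9][C@@H:3](C)[C@H:7]1OC(F)(F)F`. At the saddle point the reacting atoms form a ring of five: C2, N5, O9, C3 and C7. The step drawn here, read from left to right, is a 1,3-dipolar cycloaddition of a nitrone to an alkene.

Let us read the left side. C2 carries the ethyl group and is doubly bonded to N5, which holds a methyl group and a formal positive charge. O9 sits on N5 and holds the formal negative charge. In the other molecule, C3 carries a methyl group, C7 carries the trifluoromethoxy group, and the two share a double bond. Now we read across to the right side. C2-C7 forms, and O9-C3 forms. C2-N5 drops to a single bond. C7-C3 drops to a single bond. The saddle point we are looking at is endo, with the methyl group on C3 as the reference.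

The saddle point and the minima on both sides were optimised at B3LYP-D3(BJ)/def2-SVP, and every other level we discuss is a single point on those geometries. What is open? How high is the barrier at each level? How far apart do the levels lie for this one saddle point? And what energy separates the two sides of the equation? We fix our terms first: the setting, unless another is named: electronic energy, B3LYP-D3(BJ)/def2-SVP, the gas phase, with a barrier measured from the separated molecules.

We start from the geometry's own level and change the basis set alone: going from B3LYP-D3(BJ)/def2-SVP to B3LYP-D3(BJ)/6-31G(d)//B3LYP-D3(BJ)/def2-SVP, in electronic energy in the gas phase, moves the barrier, counted from the separated molecules, by 0.6 kcal/mol: the two values count as about the same. Next we change functional and basis set in one move: going from B3LYP-D3(BJ)/def2-SVP to M06-2X/6-311+G(d,p)//B3LYP-D3(BJ)/def2-SVP, in electronic energy in the gas phase, raises the barrier, counted from the separated molecules, by 3.8 kcal/mol.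

How high, then, is the saddle point? One set of structures, the saddle point and the minima on both sides as optimised at B3LYP-D3(BJ)/def2-SVP, gives a barrier in electronic energy above the separated molecules in the gas phase of 10.0 kcal/mol at B3LYP-D3(BJ)/def2-SVP, 9.4 kcal/mol at B3LYP-D3(BJ)/6-31G(d) and 13.8 kcal/mol at M06-2X/6-311+G(d,p).

The product ring stands at the far end of the path, and between the two sides the calculation puts a reaction energy that comes to -29.5 kcal/mol between the separate, relaxed molecules of the two sides, in electronic energy at B3LYP-D3(BJ)/def2-SVP in the gas phase. Beside it we write a reaction energy that comes to -31.4 kcal/mol between the separate, relaxed molecules of the two sides, in electronic energy at B3LYP-D3(BJ)/6-31G(d)//B3LYP-D3(BJ)/def2-SVP in the gas phase. The third entry on the board is a reaction energy that comes to -33.6 kcal/mol between the separate, relaxed molecules of the two sides, in electronic energy at M06-2X/6-311+G(d,p)//B3LYP-D3(BJ)/def2-SVP in the gas phase.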